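`C[C:9](O)=[O:7].N[N:4]=[CH2:2]`

Two new bonds to keep track of. C9-N4 forms and O7-C2 forms. Which other reactions change the same bonds, and what can they tell me before I look at this case by itself?

I start with the drawings. One partner is `C[C:9](O)=[O:7]`, where C9 is double-bonded to O7 and also bears a methyl group and a hydroxyl group. The other partner is `N[N:4]=[CH2:2]`, where C2 is a methylene end double-bonded to N4, and N4 bears an amino group. The product is `C[C:9]1(O)[O:7][CH2:2][N:4]1N`. I trace its ring: C9, O7, C2, N4, back to C9. That is a ring of four atoms as drawn. C9-O7 drops to a single bond. C2-N4 drops to a single bond. The methyl group and the hydroxyl group stay on C9, the amino group stays on N4. I commit to that bookkeeping and move on.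

Now the relatives.

What makes these reactions one class: C9-N4 and O7-C2 form, and C9-O7 and C2-N4 change their bond order; two reactant molecules; the RGD1 data set, computed anew at B3LYP-D3(BJ)/def2-SVP. Nothing else is shared by rule. The numbers of the class are counted over the 34 reactions of this class from the RGD1 data set that we have computed anew, each with a path of our own that joins its two ends.

I need a convention for energies now: barriers are counted from the complex of the two partners; unless something else is named they are given in electronic energy, in the gas phase, at ωB97M-V/def2-TZVP//B3LYP-D3(BJ)/def2-SVP.

How close does such a card come over its own entries? The count yields a mean absolute error of 10.0 kcal/mol for the card's own estimate of the barrier in electronic energy (the median of the other members), each member left out in turn. I keep that figure beside whatever comes next.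

Where does the anchor lie? The card has a median barrier of the class of 41.6 kcal/mol in electronic energy above the complex of the two partners. At the easy end of the spread stands a 10th-percentile barrier of the class of 26.3 kcal/mol. For the energy between the two ends, the card has a median reaction energy of the class of 15.1 kcal/mol in electronic energy.

What does that say for my pair of molecules? Here the class card's estimate of 41.2 kcal/mol for the barrier in electronic energy above the complex of the two partners at ωB97M-V/def2-TZVP//B3LYP-D3(BJ)/def2-SVP in the gas phase, made without this reaction, came out 13.7 kcal/mol too low.

Now the case by itself. The computed path has a barrier of 54.9 kcal/mol in electronic energy above the complex of the two partners at ωB97M-V/def2-TZVP//B3LYP-D3(BJ)/def2-SVP in the gas phase. Its two ends are separated by a reaction energy of 17.6 kcal/mol in electronic energy between the minima at the two ends of the path at ωB97M-V/def2-TZVP//B3LYP-D3(BJ)/def2-SVP in the gas phase. Where on the path does the top sit? In the calculation the saddle point is late.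

The lengths remain. What do the relatives show for the two new bonds at their saddle points? For one bond the card has a median C9-N4 length of 1.96 Å at the transition states of the class, with a 90th-percentile C9-N4 length of 2.22 Å. For the other it has a 10th-percentile O7-C2 length of 1.61 Å.

How do the estimates for my reaction turn out? On the carbon-nitrogen side, the class card's estimate of 1.98 Å for C9-N4 at the transition state, made without this reaction, came out 0.46 Å too long. On the oxygen-carbon side, the class card's estimate of 1.82 Å for O7-C2 at the transition state, made without this reaction, came out 0.22 Å too short. The optimised saddle point itself has 1.52 Å for C9-N4 and 2.04 Å for O7-C2 at the transition state.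

Which of the two new bonds has come further there? One definition is needed: by bond order is meant the Wiberg bond order in the IAO basis, at B3LYP-D3(BJ)/def2-SVP. By that count, at the transition state, C9-N4 is further along than O7-C2.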